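The ring compound `C[CH:1]1OC(N)[C:7]1=O` is a ring of four atoms: C1, an ether oxygen, a carbon that bears an amino group, and the carbonyl carbon C7. C1 carries a methyl group and one hydrogen and is joined to both the ring oxygen and C7. C7 carries the carbonyl oxygen and sits between C1 and the amino-bearing carbon. The second partner is methane, `[CH4:4]`, of which one carbon-hydrogen bond, C4-H4, takes part. In the product `C[CH2:1]OC(N)[C:7](=O)[CH3:4]` the ring is open, C1 belongs to an ethyl group on the ether oxygen, and C7 is the carbonyl carbon of a methyl ketone. Four bonds are involved. C1-C7 breaks and C4-H4 breaks. C1-H4 forms and C4-C7 forms. The reacting atoms C1, H4, C4 and C7 make up a ring of four atoms at the transition state.

From the structures alone, the forecaster reasoned that an exchange between two sigma bonds through four centres should be costly. It reasoned that nothing in either partner would offer an ionic shortcut, so the barrier should be very high. The forecaster thought that the ring bond would be the weak link of the system. It thought that the carbonyl group could steady the character developing at C7, while the ether oxygen and the methyl group could do so at C1. The forecaster therefore expected the ring bond to stretch and rupture well before methane would be engaged. Only then would the hydrogen swing over to C1, and the methyl carbon would close onto C7 in a second, distinct stage. The transition state was expected to lie late on the coordinate.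

Two conventions are needed for following the path: barriers are counted from the complex of the two partners; unless something else is named they are given in electronic energy, in the gas phase, at B3LYP-D3(BJ)/def2-SVP, and by bond order is meant the Wiberg bond order in the IAO basis. At the reactant end, the things to look at are the distance of methane from the ring and the state of the ring bond: 2% into the stretch of the path in which the bonds change, the electronic energy at B3LYP-D3(BJ)/def2-SVP in the gas phase stands at 26.4 kcal/mol above the complex of the two partners; C1-H4 is 2.04 Å long (bond order 0.01), C4-C7 is 2.37 Å long (0.06), C4-H4 is 1.08 Å long (0.89), C1-C7 is 1.61 Å long (0.87). The next question is where the summit stands within this stretch. In the calculation, the transition state comes at 51% of the stretch of the path in which the bonds change. On its position, the blind forecast that the transition state would be late does not hold: judged by how far the bond changes have come, the transition state is central. The summit itself amounts to a 77.4 kcal/mol barrier in electronic energy above the complex of the two partners at B3LYP-D3(BJ)/def2-SVP in the gas phase. A single-point energy on the same geometries yields an 81.0 kcal/mol barrier in electronic energy above the complex of the two partners at ωB97M-V/def2-TZVP//B3LYP-D3(BJ)/def2-SVP in the gas phase. The blind forecast of 85.0 kcal/mol for the barrier in electronic energy above the complex of the two partners at B3LYP-D3(BJ)/def2-SVP in the gas phase lies 7.6 kcal/mol over the calculated value.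

How do the four bonds stand relative to one another at the summit? For the two bonds to hydrogen, at the transition state, C4-H4 is further along than C1-H4. Around C1, C1-C7 is further along than C1-H4 at the transition state. Regarding the sequence of the two carbon-carbon bonds, the blind forecast that C1-C7 would change before C4-C7 along the path stays open: the calculation does not settle it. What remains is the product end, where the new ketone and the ethyl group can be inspected: 98% into the stretch of the path in which the bonds change, the electronic energy at B3LYP-D3(BJ)/def2-SVP in the gas phase stands at 9.5 kcal/mol above the complex of the two partners; C1-H4 is 1.10 Å long (bond order 0.85), C4-C7 is 1.63 Å long (0.94), C4-H4 is 2.08 Å long (0.01), C1-C7 is 2.28 Å long (0.05). For the shape of the whole profile, the blind forecast that the path would run in two stages does not hold: the path runs in one stage.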